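`COC(=O)[C:8]1=[C:1](Oc2ccccc2)[CH2:4][O:6][C:9](=O)[CH2:2]1`

Reading the ring as drawn, a phenoxy group sits on C1 and a methyl ester on C8, the two carbons of the ring's double bond: `COC(=O)[C:8]1=[C:1](Oc2ccccc2)[CH2:4][O:6][C:9](=O)[CH2:2]1>>COC(=O)[C:8]([C:1](Oc1ccccc1)=[CH2:4])=[CH2:2].O=[C:9]=[O:6]`.

The step drawn here, read from left to right, is a retro-hetero-Diels-Alder loss of carbon dioxide from a 3,6-dihydro-2-pyranone to a diene.

The ring of the reactant `COC(=O)[C:8]1=[C:1](Oc2ccccc2)[CH2:4][O:6][C:9](=O)[CH2:2]1` has six members: going round from C8, one meets C1, C4, O6, C9 and C2, and then C8 again. C4 is a methylene carbon, bonded to C1 on one side and to the ring oxygen O6 on the other. C2 is also a methylene carbon, bonded to C8 and to C9. C9 is the carbonyl carbon of the ring ester: it carries its own carbonyl oxygen and is bonded to both O6 and C2.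

Two bonds of the ring break, C2-C9 and C4-O6. That takes the O6-C9 unit out of the ring in one piece, with the carbonyl oxygen still on C9. O6-C9 rises to a double bond. C2-C8 rises to a double bond, and so does C1-C4, while C8-C1 drops to a single bond. The new molecules are carbon dioxide `O=C=O` and the open-chain diene `[CH2:4]=[C:1](Oc1ccccc1)[C:8](=[CH2:2])C(=O)OC`, whose two methylene ends are C2 on C8 and C4 on C1; the phenoxy group stays on C1 and the methyl ester stays on C8.

Barriers from the reactant at its lowest located minimum, in electronic energy, in the gas phase, on geometries optimised at B3LYP-D3(BJ)/def2-SVP.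

This step's barrier reads 44.9 kcal/mol at B3LYP/def2-SVP and 43.0 kcal/mol at B3LYP-D3(BJ)/def2-SVP, a move by -1.9 kcal/mol.

Among the 476 steps of its class computed alike the median move is -1.0 kcal/mol; between -1.7 kcal/mol and -0.1 kcal/mol lie eight of ten: this step lies under the lower end of that span.

A next step of this class computed alike: its barrier at B3LYP/def2-SVP plus the class's median, give or take 0.9 kcal/mol, is what to expect at B3LYP-D3(BJ)/def2-SVP: it held in eight of ten or more of these steps.

Held against this step: the sum, 43.9 kcal/mol, lies 0.9 kcal/mol from the barrier at B3LYP-D3(BJ)/def2-SVP, 43.0 kcal/mol: inside the allowance.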